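On the ketene `CS[CH:9]=[C:2]=O`, C9 carries a methylthio group and one hydrogen, and a double bond joins it to C2. C2 bears no hydrogen: its only neighbours are C9 and the ketene oxygen, and it has a double bond to each of them. On the aldehyde `Fc1cc(F)cc([CH:6]=[O:7])c1`, C6 carries one hydrogen and a phenyl ring with fluorine at both positions meta to C6, and O7 is the carbonyl oxygen. Neither drawn molecule has a formal charge.

What do these two molecules become? The product as drawn is `CS[C@H:9]1[C:2](=O)[O:7][C@H:6]1c1cc(F)cc(F)c1`. It is a lactone whose ring has four members, three carbons and one oxygen.

Which bonds change on the way there? Two bonds form. C9-C6 forms between the carbon bearing the methylthio group and the aldehyde carbon. C2-O7 forms between the central ketene carbon and the aldehyde oxygen. C9-C2 drops to a single bond. C6-O7 drops to a single bond. No bond breaks in the drawn structures.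

What stays as it was? The methylthio group remains on C9, and the fluorinated ring remains on C6. Each of these two carbons also keeps its hydrogen, and each is drawn as a stereocentre in the product. The ketene oxygen remains on C2 as the carbonyl oxygen of the lactone.

How high is the barrier to this ring closure?

Each number in a solvent rests on single points at the gas-phase geometries, in electronic energy at B3LYP-D3(BJ)/def2-SVP, and is set against the gas phase; the barrier is counted from the complex of the two partners; up to 0.5 kcal/mol counts as about the same.

The calculation gives this step a barrier of 21.5 kcal/mol in the gas phase.

For acetonitrile, the conductor-like model lowers the barrier by 0.1 kcal/mol; SMD lowers it by 0.4 kcal/mol: both count as about the same as in the gas phase.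

For toluene, the conductor-like model leaves the barrier unchanged to the tenth of a kcal/mol; SMD lowers it by 0.3 kcal/mol: both count as about the same as in the gas phase.

Acetonitrile and toluene leave the barrier about where the other does, 0.1 kcal/mol apart, both in the conductor-like model.

The charges are IAO charges.

The labelled atoms are C9 and C2 of the ketene and C6 and O7 of the aldehyde, where C9-C6 and C2-O7 form and C9-C2 and C6-O7 drop to single bonds.

Signs aside, the labelled atoms bear 0.15 e less charge at the transition state than at the reactant end of the path.

In every 100 steps computed alike whose labelled atoms bear over 0.10 e less charge, signs aside, at the transition state, acetonitrile in the conductor-like model lowers the barrier in 31, raises it in 33 and leaves it about the same in 36: this step belongs to the 36 with about the same barrier; in SMD acetonitrile leaves this step's barrier about the same.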